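`COC(=O)[C@@H:6]([CH3:9])[O:3][CH:1]=[O:5]>>COC(=O)[CH:6]=[CH2:9].[O:3]=[CH:1][OH:5]`

`CN(C)C(=O)[C@@H:6]([CH3:9])[O:3][CH:1]=[O:5]>>CN(C)C(=O)[CH:6]=[CH2:9].[O:3]=[CH:1][OH:5]`

As drawn, from left to right, either reaction is an ester pyrolysis (syn elimination of an acid from a carboxylic or carbonic ester).

Same in both: a formate ester of a secondary carbon. O3 joins the formyl carbon C1, which carries the carbonyl oxygen O5, to C6; C6 also holds a hydrogen and the methyl carbon C9, and H9 is one of the three hydrogens on C9. Bond changes, identical for the two reactions: H9-O5 forms, H9-C9 breaks, C6-O3 breaks. Alongside those, C9-C6 rises to a double bond, O3-C1 rises to a double bond, and C1-O5 drops to a single bond. The reacting atoms C1, O3, C6, C9, H9 and O5 form a ring of six atoms at the transition state. The one group that differs stands on C6, an atom that loses a bond: the 1-(methoxycarbonyl)ethyl member has a methoxycarbonyl group there, the 1-(dimethylcarbamoyl)ethyl member a dimethylcarbamoyl group. Each attaches through its carbonyl carbon, and that carbon, next to C6, bears the methoxy or the dimethylamino part. Formic acid, with the former H9 on O5, leaves in both cases. The other product is methyl acrylate from the 1-(methoxycarbonyl)ethyl member and dimethylacrylamide from the 1-(dimethylcarbamoyl)ethyl member.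

Which barrier is the lower is said only for gaps over 1.0 kcal/mol; all barriers here are electronic energies in the gas phase; one set of geometries, from B3LYP-D3(BJ)/def2-SVP, serves both levels; either member's barrier starts from the reactant at its lowest located minimum.

At B3LYP/def2-SVP the calculation gives 48.9 kcal/mol for the 1-(methoxycarbonyl)ethyl member and 47.0 kcal/mol for the 1-(dimethylcarbamoyl)ethyl member; between the two lies a gap of 1.9 kcal/mol, the 1-(dimethylcarbamoyl)ethyl member being the lower.

The 1-(methoxycarbonyl)ethyl member's barrier stands at 48.3 kcal/mol and the 1-(dimethylcarbamoyl)ethyl member's at 46.6 kcal/mol at B3LYP-D3(BJ)/def2-SVP; the 1-(dimethylcarbamoyl)ethyl member's is the lower by 1.7 kcal/mol.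

The 1-(methoxycarbonyl)ethyl member's barrier moves by -0.6 kcal/mol from B3LYP/def2-SVP to B3LYP-D3(BJ)/def2-SVP, the 1-(dimethylcarbamoyl)ethyl member's by -0.4 kcal/mol: the gap (the 1-(dimethylcarbamoyl)ethyl member's barrier less the 1-(methoxycarbonyl)ethyl member's) goes from -1.9 kcal/mol to -1.7 kcal/mol and so moves by 0.2 kcal/mol.

With 195 pairs of 212 reactions of this class counted, the same change of level moves a barrier by 0.4 kcal/mol in the median and a pair's gap by 0.3 kcal/mol, sizes without sign; eight of ten gaps move by 0.9 kcal/mol or less; of the 143 pairs with a called gap at B3LYP/def2-SVP the order is the same at B3LYP-D3(BJ)/def2-SVP for 132, the other way round for none and too close to call for 11; this pair is one of those counted.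

If a further pair of this class is in question, the gap at B3LYP-D3(BJ)/def2-SVP is estimated as the gap at B3LYP/def2-SVP, plus or minus 0.9 kcal/mol in eight cases of ten; against a gap's 0.3 kcal/mol, a barrier's own median move is 0.4 kcal/mol: more, but not twice as much; what is counted is what the change of level does to a pair's gap, not the error of either level.

This pair's gap moves by 0.2 kcal/mol, within the allowance of 0.9 kcal/mol; the pair's order holds: the 1-(dimethylcarbamoyl)ethyl member has the lower barrier at B3LYP/def2-SVP and at B3LYP-D3(BJ)/def2-SVP.

How often such an estimate holds was counted on some computed cases of the class; for further cases it may hold less often.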